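`C1COC([C:2]2=[CH:3][C@H:7]3O[C@@H:4]2[CH:8]=[CH:9]3)O1`

Which groups sit on the atoms that matter here? C2 carries a five-membered ring with two oxygen atoms, attached through the carbon between those oxygens. C3, its partner in a double bond, carries a hydrogen. C2 is bonded to C4 and C3 is bonded to C7. C4 and C7 each carry a hydrogen, and a single oxygen bridges them. C8 and C9 share the second double bond of the bicycle, with C8 on C4 and C9 on C7.

What happens to these atoms? The step as drawn is `C1COC([C:2]2=[CH:3][C@H:7]3O[C@@H:4]2[CH:8]=[CH:9]3)O1>>o1[cH:4][cH:8][cH:9][cH:7]1.C1COC([C:2]#[CH:3])O1`. As drawn, from left to right, this step is a retro-Diels-Alder loss of an alkyne from a 7-oxanorbornadiene to a furan.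

Which bonds are lost? C4-C2 and C7-C3 break. C4, C8, C9, C7 and the bridging oxygen stay joined and make up the furan. C2 and C3 leave as the alkyne, with the oxygen-bearing ring still on C2.

Where do the energies come from? The saddle point and the minima on both sides of it were optimised at B3LYP-D3(BJ)/def2-SVP in gas phase, and each other level is a single point on those geometries. Two things are open: how high is the barrier to this cleavage, and how far does that number differ from one level to the next?

For what follows, unless something else is named, an energy here is an electronic energy at B3LYP-D3(BJ)/def2-SVP in the gas phase, and a barrier is counted from the minimum at the reactant end of the path. On the optimised path, the calculation finds a barrier of 35.7 kcal/mol in electronic energy above the minimum at the reactant end of the path at B3LYP-D3(BJ)/def2-SVP in the gas phase. One single point yields a barrier of 37.0 kcal/mol in electronic energy above the minimum at the reactant end of the path at B3LYP/6-31G(d)//B3LYP-D3(BJ)/def2-SVP in the gas phase. The other single point yields a barrier of 37.3 kcal/mol in electronic energy above the minimum at the reactant end of the path at M06-2X/def2-TZVP//B3LYP-D3(BJ)/def2-SVP in the gas phase.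

What separates the two ends of the path? The optimised path has a reaction energy in electronic energy between the minima at the two ends of the path at B3LYP-D3(BJ)/def2-SVP in the gas phase that comes to 11.1 kcal/mol. For the same pair of minima, one single point gives a reaction energy in electronic energy between the minima at the two ends of the path at B3LYP/6-31G(d)//B3LYP-D3(BJ)/def2-SVP in the gas phase that comes to 10.8 kcal/mol. The other single point gives a reaction energy in electronic energy between the minima at the two ends of the path at M06-2X/def2-TZVP//B3LYP-D3(BJ)/def2-SVP in the gas phase that comes to 9.9 kcal/mol.

How far does each single-point barrier stand from the one on the optimised path? Taking the levels in the same order, in electronic energy in the gas phase, the change from B3LYP-D3(BJ)/def2-SVP to B3LYP/6-31G(d)//B3LYP-D3(BJ)/def2-SVP raises the barrier, counted from the minimum at the reactant end of the path, by 1.3 kcal/mol. For the remaining level, in electronic energy in the gas phase, the change from B3LYP-D3(BJ)/def2-SVP to M06-2X/def2-TZVP//B3LYP-D3(BJ)/def2-SVP raises the barrier, counted from the minimum at the reactant end of the path, by 1.7 kcal/mol.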